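`CO[C:4](=[O:3])[CH-:9][N+:5]#[C:2]c1ccco1`

Which bonds have to be made and broken in going from left to right, and is C2-O3 among them? Read it off the labels: `CO[C:4](=[O:3])[CH-:9][N+:5]#[C:2]c1ccco1>>CO[c:4]1[o:3][c:2](-c2ccco2)[n:5][cH:9]1`. The step drawn here, read from left to right, is a ring closure of a C-acyl nitrile ylide to an oxazole.

What do you have on the left? You have an open-chain ylide. C2 carries a furan ring and is triple-bonded to N5, which bears a formal plus charge. N5 is joined to C9, which bears a formal minus charge and one hydrogen. C9 also holds the methyl ester group, with C4 as its carbonyl carbon and O3 as its carbonyl oxygen.

And on the right? You have a neutral oxazole, a five-membered ring with a furan ring and a methoxy group as its substituents.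

What is new on the product side? C2-O3 forms, and this new bond closes the ring. What is gone? As drawn, no bond breaks, and no atom leaves the molecule. Look next at the bond multiplicities: C4-O3 drops to a single bond, C9-C4 rises to a double bond, and C2-N5, triple on the left, is double on the right.

What sits at the reacting atoms in the oxazole? C2 bears the furan ring, C4 bears the methoxy group, and C9 bears its hydrogen.

Both levels are run on one set of geometries, from B3LYP-D3(BJ)/def2-SVP; the comparison is of electronic energies in the gas phase; each reaction energy is taken between the reactant and the product, each at its lowest located minimum. At B3LYP-D3(BJ)/def2-SVP this step's reaction energy is -19.2 kcal/mol; at ωB97M-V/def2-TZVP it is -26.7 kcal/mol: a shift of -7.5 kcal/mol. Among the 54 steps counted for this class, shifts run from -8.7 kcal/mol to -6.6 kcal/mol in eight cases of ten, with a median of -7.9 kcal/mol; this step is among those counted and lies inside that span. As to a further step of the class, take 7.9 kcal/mol off the value at B3LYP-D3(BJ)/def2-SVP, and the result estimates that step's reaction energy at ωB97M-V/def2-TZVP, usually to within 1.3 kcal/mol, that span's farthest reach from its median; the margin tells how well the one level can stand in for the other in this class, not how accurate either is. On this step: -19.2 kcal/mol less 7.9 kcal/mol gives -27.1 kcal/mol; the value computed at ωB97M-V/def2-TZVP is -26.7 kcal/mol; the difference, 0.4 kcal/mol, is inside the margin; taken over unchanged, the value at B3LYP-D3(BJ)/def2-SVP would lie 7.5 kcal/mol from the one at ωB97M-V/def2-TZVP.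

How often such an estimate holds was counted on some computed cases of the class; for further cases it may hold less often.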